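Which groups sit on and next to the reacting atoms? The step is drawn as `O=[N+]([O-])c1ccc([S@:4]([CH2:1][CH:3]=[CH2:2])=[O:5])cc1>>O=[N+]([O-])c1ccc([S:4][O:5][CH2:2][CH:3]=[CH2:1])cc1`. The step drawn here, read from left to right, is a [2,3]-sigmatropic rearrangement of an allylic sulfoxide or selenoxide (the Mislow-Evans type).

In the reactant, S4 carries three groups: O5, an allyl group and a benzene ring with a nitro group para to sulfur. S4 is drawn as a stereocentre. The allyl group is bonded to S4 through the methylene carbon C1, which is bonded to C3, and C3 is double-bonded to the methylene end C2.

What is the product? It has S4 between the nitro-bearing ring and O5, and O5 holds an allyl group.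

Which bonds change between the labelled atoms? C2-O5 forms and C1-S4 breaks. C3-C1 rises to a double bond, C2-C3 drops to a single bond, and S4-O5 drops to a single bond. At the saddle point the reacting atoms S4, O5, C2, C3 and C1 form a ring of five atoms.

Every barrier is taken from the reactant at its lowest located minimum; a solvent model enters by single points alone, on the geometries optimised in the gas phase; one level serves throughout, B3LYP-D3(BJ)/def2-SVP, and the energies are electronic. In the gas phase this step's barrier is 10.5 kcal/mol; in a conductor-like polarizable continuum model of toluene it is 11.7 kcal/mol; the shift with the change of medium is +1.2 kcal/mol. Taking the 157 counted steps of the class together, the median of the shifts is +1.5 kcal/mol, and +1.0 kcal/mol to +1.8 kcal/mol is the span of eight in ten; this step, itself counted, lies within that span. Turning to a further step of this class, its barrier in the gas phase plus 1.5 kcal/mol stands for the one in the conductor-like model of toluene; the margin on that is 0.5 kcal/mol, the span's greatest distance from the median; the margin is as wide as the shift scatters in the class and says nothing of a model's accuracy. Carried out on this step, the rule gives 10.5 kcal/mol plus 1.5 kcal/mol, that is 12.0 kcal/mol; computed in the conductor-like model of toluene, the barrier is 11.7 kcal/mol; the gap, 0.3 kcal/mol, lies inside the margin; had nothing been added, 1.2 kcal/mol would lie between the two. On the same geometries the more reliable ωB97M-V/def2-TZVP gives this step a gas-phase barrier of 22.7 kcal/mol.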